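This case begins at the reactant end of the path, where every bond still stands as drawn in the two starting molecules, `C[N+:5](=[CH2:3])[N-:9]C(=O)C(F)(F)F` and `C[C:4]#[C:7]CC#N`. The step as a whole is drawn as `C[N+:5](=[CH2:3])[N-:9]C(=O)C(F)(F)F.C[C:4]#[C:7]CC#N>>C[N:5]1[CH2:3][C:4](C)=[C:7](CC#N)[N:9]1C(=O)C(F)(F)F`. The step drawn here, read from left to right, is a 1,3-dipolar cycloaddition of an azomethine imine to an alkyne.

In the azomethine imine, N5 bears a methyl group and a formal positive charge; it is joined by a double bond to the methylene carbon C3 and by a single bond to N9, which bears a formal negative charge and the trifluoroacetyl group. In the alkyne, C4 and C7 are the two carbons of the triple bond: C4 carries a methyl group, and C7 a methylene group that ends in the cyano group. Two bonds form: C3-C4 joins the methylene end to the alkyne, and N9-C7 joins the negatively charged nitrogen to the other alkyne carbon. C3-N5 drops to a single bond, and C4-C7, drawn triple on the left, is drawn double on the right. The product is drawn with a five-membered ring that contains two adjacent nitrogen atoms and one carbon-carbon double bond. Both methyl groups and the trifluoroacetyl group stay as they are in the drawing. The cyano group holds a second triple bond, which the drawing leaves intact. The drawing fixes which atoms are bonded at either end; the place of the transition state on the path and its height are matters for the calculation.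

What follows is electronic energy at B3LYP-D3(BJ)/def2-SVP in the gas phase, with each barrier counted from the complex of the two partners, wherever nothing else is named. Charges are IAO charges and bond orders are Wiberg bond orders in the IAO basis. The pairs to look at are C3 with C4 and N9 with C7, the atoms of the two new bonds. At 3% of the stretch of the path in which the bonds change, the electronic energy at B3LYP-D3(BJ)/def2-SVP in the gas phase is 7.6 kcal/mol above the complex of the two partners, with C3-C4 at 2.69 Å (bond order 0.06), N9-C7 at 2.59 Å (0.05).

Where does the transition state lie? 33% of the stretch of the path in which the bonds change lies before the transition state. Early or late is judged here by the bond orders: on average the two forming bonds have come 25% of their way at the transition state (early under 40%, late over 60%), which makes it early; the place on the way, in per cent of the stretch, is a second measure.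

How high is the transition state on the energy profile? The climb to it comes out as a 12.7 kcal/mol barrier at B3LYP-D3(BJ)/def2-SVP in the gas phase, in electronic energy, above the complex of the two partners. Beside that value stands a 15.4 kcal/mol barrier at ωB97M-V/def2-TZVP//B3LYP-D3(BJ)/def2-SVP in the gas phase, in electronic energy, above the complex of the two partners. The path has a single stage.

The atoms to return to are the same, C3 with C4 and N9 with C7. At 99% of the stretch of the path in which the bonds change, the electronic energy at B3LYP-D3(BJ)/def2-SVP in the gas phase is 40.8 kcal/mol below the complex of the two partners, with C3-C4 at 1.54 Å (bond order 0.97), N9-C7 at 1.54 Å (0.92). The point at 99% of that stretch is not the path's end: its energy stands 16.8 kcal/mol above the minimum at the product end of the path. The step as drawn carries a -57.6 kcal/mol reaction energy at B3LYP-D3(BJ)/def2-SVP in the gas phase, in electronic energy, between the minima at the two ends of the path.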